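The forecaster could see the two drawn structures, the list of bonds that change, and the level and medium of the calculation; no energy, no length and no bond order lay before it. The reactant `C/[N:8]=[N:3]/[N:9]=[C:7]=O` is an open chain. A methyl group sits on N8, N8 is joined by a double bond to N3, N3 by a single bond to N9, and N9 by a double bond to C7, which carries the carbonyl oxygen. In the product `C[n:8]1[n:9]2[c:7](=O)[n:3]21` two three-membered rings share the bond between N3 and N9. One ring holds N8, the other holds C7. To get there, N9-N8 forms and N3-C7 forms, and nothing is marked as breaking. N3-N8 drops to a single bond. N9-C7 drops to a single bond as well.

The forecaster reasoned that the small ring angles and the loss of both double bonds should make the product costly. It reasoned that such a costly step should have a transition state close to the product in look, with both new bonds already short. The carbonyl oxygen was thought to keep C7 open to attack by N3. The contact of N8 with N9 was expected to be the harder one, since the forecaster pictured two nitrogen lone pairs pushing against each other. The barrier was expected to lie above that of an ordinary ring closure.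

In the calculation the reacting atoms form a ring of four atoms at the saddle point, which has a single imaginary frequency of 481i cm-1, and the path runs in one stage. The geometry comes next. The optimised saddle point shows N9-N8 measuring 1.99 Å at the transition state, against N9-N8 measuring 1.47 Å at the product end of the path. For this nitrogen-nitrogen contact, the blind forecast of 1.75 Å for N9-N8 at the transition state was 0.24 Å too short. The other new bond appears with N3-C7 measuring 1.50 Å, beside N3-C7 measuring 1.41 Å at the product end of the path. The blind forecast of 1.80 Å for N3-C7 at the transition state was 0.30 Å too long.

How far have the two bonds come in electronic terms? Here charges are IAO charges and bond orders are Wiberg bond orders in the IAO basis, at B3LYP-D3(BJ)/def2-SVP. By this count N9-N8 has made 43% of its change in bond order at the transition state, while N3-C7 has made 80% of its change in bond order. The two double bonds of the chain are found with a bond order of 1.41 for N3-N8 and a bond order of 1.29 for N9-C7. Over both new bonds, the two forming bonds have made 61% of their change in bond order on average. On the position of the saddle point along the path, the blind forecast that the transition state would be late holds: the transition state is late.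

The energies remain, and energies are given in electronic energy at ωB97M-V/def2-TZVP//B3LYP-D3(BJ)/def2-SVP in the gas phase, unless something else is named, and a barrier is counted from the minimum at the reactant end of the path. The two ends of the path are separated by a 61.5 kcal/mol reaction energy in electronic energy between the minima at the two ends of the path at ωB97M-V/def2-TZVP//B3LYP-D3(BJ)/def2-SVP in the gas phase. The climb to the saddle point comes out as a barrier in electronic energy above the minimum at the reactant end of the path at ωB97M-V/def2-TZVP//B3LYP-D3(BJ)/def2-SVP in the gas phase that comes to 82.1 kcal/mol. Set against this value, the blind forecast of 70.0 kcal/mol for the barrier in electronic energy above the minimum at the reactant end of the path at ωB97M-V/def2-TZVP//B3LYP-D3(BJ)/def2-SVP in the gas phase was 12.1 kcal/mol too low.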